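`CC(=O)O/[CH:8]=[CH:5]/[CH:7]=[CH2:4].O=[N+]([O-])[C:1]#[C:6]C(F)(F)F`

What changes in this ring closure when the methyl group on C8 is swapped for an acetoxy group?

Start with the bonds, in the reaction as drawn for the acetoxy member: `CC(=O)O/[CH:8]=[CH:5]/[CH:7]=[CH2:4].O=[N+]([O-])[C:1]#[C:6]C(F)(F)F>>CC(=O)O[C@@H:8]1[CH:5]=[CH:7][CH2:4][C:1]([N+](=O)[O-])=[C:6]1C(F)(F)F`. C4-C1 forms and C8-C6 forms, in the same step. Around them the drawn bonds shift: C4-C7 drops to a single bond, C5-C8 drops to a single bond and C7-C5 rises to a double bond, while C1-C6 is drawn triple on one side and double on the other. So a ring of six carbon atoms closes, with the nitro group on C1 and the trifluoromethyl group on C6.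

Now the one difference. The methyl member starts from `[CH2:4]=[CH:7]/[CH:5]=[CH:8]/C`, the acetoxy member from `[CH2:4]=[CH:7]/[CH:5]=[CH:8]/OC(C)=O`, and both meet `O=[N+]([O-])[C:1]#[C:6]C(F)(F)F`. The varied group stands on C8, one of the atoms that takes a new bond, C8-C6. C4, at the other end of the chain, is a bare methylene end. Two questions are open. How high is the barrier in each member? And what does the group do to the two new bonds at the transition state?

For the energies, here the level is ωB97M-V/def2-TZVP//B3LYP-D3(BJ)/def2-SVP in the gas phase, energies are told in electronic energy and a barrier is measured from the separated molecules, save where something else is named. The methyl member has an 8.5 kcal/mol barrier in electronic energy above the separated molecules at ωB97M-V/def2-TZVP//B3LYP-D3(BJ)/def2-SVP in the gas phase for the methyl member. The acetoxy member has a 7.5 kcal/mol barrier in electronic energy above the separated molecules at ωB97M-V/def2-TZVP//B3LYP-D3(BJ)/def2-SVP in the gas phase for the acetoxy member. Side by side, the barrier in electronic energy above the separated molecules at ωB97M-V/def2-TZVP//B3LYP-D3(BJ)/def2-SVP in the gas phase of the acetoxy member lies 1.1 kcal/mol below that of the methyl member.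

Next, the transition states. Take C8-C6, the bond at the carbon that carries the group, and set it beside C4-C1 in each member. The calculation finds that C8-C6 at the transition state of the methyl member, 2.58 Å, is longer than C4-C1, 2.28 Å. With the acetoxy group in place, C8-C6 at the transition state of the acetoxy member, 2.57 Å, is longer than C4-C1, 2.28 Å.

How far have the bonds come, and how evenly? For that question, the bond orders are of Wiberg's kind, in the IAO basis, at B3LYP-D3(BJ)/def2-SVP. The two members are about the same in the C4-C1 distance, the C8-C6 distance, the mean share of their change in bond order that the two forming bonds have made and the synchronicity, all at the transition state. And where on the path does the saddle point lie? Here the transition state is early in both members.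

The step ends at the ring, `C[C@@H]1C=CCC([N+](=O)[O-])=C1C(F)(F)F` for the methyl member and `CC(=O)O[C@@H]1C=CCC([N+](=O)[O-])=C1C(F)(F)F` for the acetoxy member. For these two products, the reaction energy in electronic energy between the separate, relaxed molecules of the two sides at ωB97M-V/def2-TZVP//B3LYP-D3(BJ)/def2-SVP in the gas phase for the methyl member, -84.7 kcal/mol, and that for the acetoxy member, -84.2 kcal/mol, are about the same.

How far does the difference in barrier hang on the method? In the calculation that supplied the geometries, the barrier in electronic energy above the separated molecules at B3LYP-D3(BJ)/def2-SVP in the gas phase for the methyl member, 2.7 kcal/mol, is higher than that for the acetoxy member, 1.3 kcal/mol.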